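`[H]/N=[C:3](/N/[C:6](C)=[CH:5]/C)[NH2:4]`

Which atoms take part in this step, and what does each of them bear on either side of it?

The ring of atoms in which the bonds change holds four reacting atoms at the saddle point, C3, N4, C5 and C6, in this reaction: `[H]/N=[C:3](/N/[C:6](C)=[CH:5]/C)[NH2:4]>>[H]/N=[C:3]1/N[C:6]1(C)[CH:5](C)[NH2:4]`. A carbon-carbon bond forms, a carbon-nitrogen bond forms, a carbon-nitrogen bond breaks and a carbon-carbon double bond becomes a single bond: this step and the other members of its class, steps that start from one molecule, taken from two public data sets and computed anew, share this pattern of bonds. Membership goes by the changing bonds and by which of them share an atom, not by what else the molecule bears; the largest member has 10 non-hydrogen atoms.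

Start with the reactant, a single open-chain molecule: a guanidine with an alkenyl group on one nitrogen. C3 carries a double bond to an imine nitrogen with its hydrogen, a single bond to the amino nitrogen N4, and a single bond to a third nitrogen with one hydrogen. That third nitrogen joins C3 to C6. C6 carries a methyl group and a double bond to C5, and C5 carries a hydrogen and a methyl group.

In the step, C3-N4 breaks and N4-C5 forms. C3-C6 forms, and C6-C5 drops to a single bond.

The product, `[H]/N=[C:3]1/N[C:6]1(C)[CH:5](C)[NH2:4]`, has a new three-membered ring of C3, C6 and the nitrogen that joined them in the reactant. C3 carries the imine nitrogen outside that ring; C6 bears a methyl group and C5; C5 bears N4, a hydrogen and a methyl group.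

The two barriers told here count from the minimum at the reactant end of the path; in this class one molecule passes through the saddle point; all at B3LYP-D3(BJ)/def2-SVP in the gas phase, the geometries and harmonic frequencies too. No vibration is ever at rest; what all of them keep at absolute zero is the zero-point energy, and its change enters the barrier. The electronic barrier of this step, 87.8 kcal/mol, becomes 86.3 kcal/mol with zero-point energy: the correction amounts to -1.5 kcal/mol. 180 of this class's steps give a median correction of -2.0 kcal/mol; their middle four fifths span -3.8 kcal/mol to -1.2 kcal/mol; the step told here lies inside that range. With 2.0 kcal/mol taken off, the electronic barrier met the barrier with zero-point energy within 1.8 kcal/mol in at least four of five counted steps; the same serves for a further step of the class. 87.8 kcal/mol less 2.0 kcal/mol leaves 85.8 kcal/mol; computed: 86.3 kcal/mol; the gap, 0.5 kcal/mol, lies inside the margin.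

How often such an estimate holds was counted on some computed cases of the class; for further cases it may hold less often.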